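Study notes on this step, starting with what sits at the reacting atoms. The diazo molecule is `CC(=O)[CH:7]=[N+:9]=[N-:2]`. C7 carries one hydrogen and an acetyl group, whose carbonyl carbon is bonded straight to C7. C7 is also joined to N9, the central nitrogen, drawn with the plus charge, and N2 is the terminal nitrogen, drawn with the minus charge. The other molecule is `COB(OC)[C:4]#[CH:1]`, a terminal alkyne. C4 bears a boron atom, and that boron carries two methoxy groups, each attached through its oxygen. C1, the other alkyne carbon, carries one hydrogen. The product as drawn is `COB(OC)[C:4]1=[CH:1][C@@H:7](C(C)=O)[N:9]=[N:2]1`.

The step drawn here, read from left to right, is a 1,3-dipolar cycloaddition of a diazo compound to an alkyne.

Now the account of the bonds. Two bonds form. C7-C1 is a new bond between the diazo carbon and the hydrogen-bearing alkyne carbon. N2-C4 is a new bond between the terminal nitrogen and the boron-bearing alkyne carbon. Walking round the product gives C4, C1, C7, N9, N2 and back to C4, so a ring closes. C7-N9 drops to a single bond. C1-C4 drops to a double bond. The plus and minus charges drawn on the two nitrogens are gone in the product, where neither N9 nor N2 carries a formal charge.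

Then the substituents in the product. C4 still bears the boron with its two methoxy groups, and C1 still bears its hydrogen. C7 still bears its hydrogen and the acetyl group, and it now has four neighbours: that hydrogen, the acetyl carbon, N9 and C1. It is drawn with one defined configuration. The acetyl group and the methoxy groups stay intact as drawn, and the product holds every atom of both starting molecules. At the transition state the reacting atoms form a ring of five atoms, and the acetyl group's carbonyl is s-trans to the reacting C7-N9 double bond.

How far a bond has come means the share that it has made of its change in Wiberg bond order between the path's two ends; energies are electronic, at B3LYP-D3(BJ)/def2-SVP, in the gas phase, counted from the complex of the two partners. This step's barrier is 18.8 kcal/mol and its reaction energy -34.2 kcal/mol. At the saddle point C7-C1 measures 2.06 Å (bond order 0.40) and N2-C4 measures 2.42 Å (bond order 0.24). The 233 steps of its class, computed alike, have a median of 27% for how far the two forming bonds have come at the saddle point, and eight of ten lie between 23% and 30%; here it is 30% on the mean: this step lies at the upper edge of that span, within a point of its end. These steps split at their median reaction energy, -44.0 kcal/mol: the more downhill half has its saddle points at a median of 25%, the other half at 28%: in this class the bonds have come less far at the saddle points of the more downhill steps; this step is of the less downhill half. The 87 classes computed alike, cut in three by their median reaction energies: in the most downhill third (-107.9 kcal/mol to -31.5 kcal/mol) the classes' saddle points lie at a median of 27%, in the middle third at 39%, in the third at the uphill end (-9.5 kcal/mol to +39.7 kcal/mol) at 51%; this step's class, at -44.0 kcal/mol, is of the first third; for related steps textbooks know this direction, the more downhill the earlier the saddle point, as the Hammond postulate. On a next step of this step's class allow for 4 points to either side of the class's median: eight of ten or more of its steps lie within that; less far the more downhill that next step is.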